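Look with me at what sits on the reacting atoms in `C[SiH2:2][CH2:1]/[CH:7]=[CH:4]/c1ccc(Cl)cc1>>C[SiH2:2][C@@H:4](c1ccc(Cl)cc1)[CH:7]=[CH2:1]`. The step drawn here, read from left to right, is a 1,3-silyl shift of an allylsilane. Start on the left: what does silicon carry? Si2 bears a methyl group and two hydrogens, and its fourth bond goes to C1, a methylene carbon. C1 is joined to C7, and C7 is double-bonded to C4, with one hydrogen on each of these two alkene carbons. And C4? It bears a phenyl ring with a chlorine para to the point of attachment, and the alkene is drawn trans. That left-hand molecule is an allylsilane, with the ring at the alkene end remote from silicon. What stands on the right? Again an allylsilane: C4 now bears Si2, one hydrogen, the chlorophenyl ring and C7, four different groups, and the drawing fixes its configuration. The alkene there ends in C1, a methylene end with two hydrogens. Which bonds differ between the two sides? Si2-C4 is a new bond, and Si2-C1 is gone: Si2 passes from C1 to C4. C1-C7 rises to a double bond, and C7-C4 drops to a single bond. The energies are electronic, in the gas phase; a reaction energy is the difference between the reactant and the product, each at its lowest located minimum; both levels are run on one set of geometries, from B3LYP-D3(BJ)/def2-SVP. This step's reaction energy reads 8.7 kcal/mol at B3LYP/def2-SVP and 6.1 kcal/mol at B3LYP-D3(BJ)/def2-SVP: a shift of -2.6 kcal/mol. Within the class, over 227 counted steps, shifts run from -2.8 kcal/mol to -0.7 kcal/mol in eight cases of ten, with a median of -2.0 kcal/mol; this step is among those counted and lies inside that span. As to a further step of the class, the class's rule gives its reaction energy at B3LYP-D3(BJ)/def2-SVP as the one at B3LYP/def2-SVP less 2.0 kcal/mol, give or take 1.3 kcal/mol, that span's farthest reach from its median; that margin is on the change of level alone. This step by the rule: 8.7 kcal/mol less 2.0 kcal/mol comes to 6.7 kcal/mol; at B3LYP-D3(BJ)/def2-SVP the calculation gives 6.1 kcal/mol; the difference, 0.6 kcal/mol, is inside the margin.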